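Exam question: how high is the barrier of the step below at each of three levels of theory, and how far does each level stand from the level of the geometry?

On the left of `CC/[CH:5]=[N+:7](/C)[O-:3].C/[CH:1]=[CH:2]\CC#N>>CC[C@@H:5]1[N:7](C)[O:3][C@@H:2](CC#N)[C@H:1]1C`, C5 carries an ethyl group and a hydrogen and is double-bonded to N7. N7 carries a methyl group and the formal positive charge, and O3, bonded to N7, carries the formal negative charge. In the second molecule, C1 and C2 are joined by a double bond; C1 carries a methyl group, and C2 carries a methylene group bearing the cyano group.

Two bonds form, C5-C1 and O3-C2. C5-N7 drops to a single bond, and C1-C2 drops to a single bond. The product is a five-membered ring running N7, O3, C2, C1, C5, with formal charges gone from N7 and O3.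

As drawn, from left to right, this step is a 1,3-dipolar cycloaddition of a nitrone to an alkene.

The saddle point and the minima on both sides were optimised at B3LYP-D3(BJ)/def2-SVP in the gas phase, and each other level is a single point on those geometries. At the saddle point the reacting atoms form a ring of five atoms, and the transition state is endo, with the methyl group as the reference group. What does each level give for the barrier, and what for the reaction energy?

Here the level is B3LYP-D3(BJ)/def2-SVP in the gas phase, energies are told in electronic energy and a barrier is measured from the separated molecules, save where something else is named. The geometry's own level gives the step a barrier of 9.8 kcal/mol above the separated molecules, in electronic energy at B3LYP-D3(BJ)/def2-SVP in the gas phase. One single point on the same structures yields a barrier of 11.8 kcal/mol above the separated molecules, in electronic energy at ωB97X-D/def2-SVP//B3LYP-D3(BJ)/def2-SVP in the gas phase. The remaining single point comes to a barrier of 15.5 kcal/mol above the separated molecules, in electronic energy at ωB97M-V/def2-TZVP//B3LYP-D3(BJ)/def2-SVP in the gas phase.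

Now the two ends of the step. The geometry's own level gives a reaction energy of -29.8 kcal/mol between the separate, relaxed molecules of the two sides, in electronic energy at B3LYP-D3(BJ)/def2-SVP in the gas phase. The first single point yields a reaction energy of -36.7 kcal/mol between the separate, relaxed molecules of the two sides, in electronic energy at ωB97X-D/def2-SVP//B3LYP-D3(BJ)/def2-SVP in the gas phase. The second comes to a reaction energy of -34.2 kcal/mol between the separate, relaxed molecules of the two sides, in electronic energy at ωB97M-V/def2-TZVP//B3LYP-D3(BJ)/def2-SVP in the gas phase.

How far does each single point stand from the level of the geometry, for the barrier? In electronic energy in the gas phase, the change from B3LYP-D3(BJ)/def2-SVP to ωB97X-D/def2-SVP//B3LYP-D3(BJ)/def2-SVP raises the barrier, counted from the separated molecules, by 2.0 kcal/mol. For the remaining single point, in electronic energy in the gas phase, the change from B3LYP-D3(BJ)/def2-SVP to ωB97M-V/def2-TZVP//B3LYP-D3(BJ)/def2-SVP raises the barrier, counted from the separated molecules, by 5.7 kcal/mol.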